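The bonds to be made, and any to be broken, go by the atom labels of the reaction as drawn: `C[C:6](C)=[C:2]=O.CC[C:8](C)=[C:4]=O>>CC[C@@:8]1(C)[C:2](=O)[C:6](C)(C)[C:4]1=O`. The step drawn here, read from left to right, is a [2+2] cycloaddition of two ketenes to a cyclobutane-1,3-dione.

Two carbon-carbon bonds form, C6-C4 and C2-C8, and the drawn structures show no bond broken outright. One reactant, `C[C:6](C)=[C:2]=O`, is a ketene in which C2 is the central carbon of the cumulated chain: it carries its oxygen by a double bond and is joined to C6 by another double bond. C6 is the outer carbon of that chain and bears two methyl groups. The other reactant, `CC[C:8](C)=[C:4]=O`, has the same chain with different groups: C4 is the central carbon, double-bonded to its oxygen and to C8, and C8 is the outer carbon, bearing one methyl group and one ethyl group. Each new bond joins the outer carbon of one molecule to the central carbon of the other: C6 pairs with C4, and C8 pairs with C2. C6-C2 drops to a single bond, and C8-C4 drops to a single bond. The carbon-oxygen double bonds at C2 and C4 stand on both sides of the arrow, and no hydrogen atom shifts. The product, `CC[C:8]1(C)[C:2](=O)[C:6](C)(C)[C:4]1=O`, holds a new four-membered ring of carbon atoms. In it, C2 and C4 are ketone carbons, each bonded to both C6 and C8, while C6 keeps its two methyl groups and C8 its methyl and ethyl groups.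

Geometries from B3LYP-D3(BJ)/def2-SVP; on them electronic energies in the gas phase, barriers from the separated molecules. At M06-2X/def2-TZVP this step's barrier is 19.7 kcal/mol, at ωB97M-V/def2-TZVP 18.6 kcal/mol: a move by -1.1 kcal/mol. The class's own record, 99 steps computed alike: a median move of -0.4 kcal/mol, eight of ten from -1.3 kcal/mol to +0.2 kcal/mol: this step lies inside that span. Between M06-2X/def2-TZVP and ωB97M-V/def2-TZVP the class's median move is small, -0.4 kcal/mol: on a next step of this class computed alike it is the allowance that counts: 0.9 kcal/mol around the barrier at M06-2X/def2-TZVP with the median added, as in eight of ten or more of these steps. This step's own sum, 19.3 kcal/mol, misses its barrier at ωB97M-V/def2-TZVP by 0.7 kcal/mol: within the allowance; taken as it is, the barrier at M06-2X/def2-TZVP misses that at ωB97M-V/def2-TZVP by 1.1 kcal/mol; this step is itself among the 99 steps counted.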